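The bonds to be made and broken are named by the atom labels of the reaction as drawn: `C/[N:8]=[N+:3](\C)[N-:4]C(=O)C(F)(F)F.CC[C:5]#[C:2]C>>CC[C:5]1=[C:2](C)[N:8](C)[N:3](C)[N:4]1C(=O)C(F)(F)F`. The step drawn here, read from left to right, is a 1,3-dipolar cycloaddition of an azimine to an alkyne. The azimine `C/[N:8]=[N+:3](\C)[N-:4]C(=O)C(F)(F)F` is an open chain of three nitrogen atoms, N8, N3 and N4. The terminal atom N8 carries a methyl group and is joined by a double bond to the central atom N3. N3 carries another methyl group and the formal positive charge. The other terminal atom, N4, carries the formal negative charge and a trifluoroacetyl group: the carbonyl carbon of that group is bonded directly to N4, and it bears a trifluoromethyl group. The alkyne `CC[C:5]#[C:2]C` has its triple bond between C2 and C5, with a methyl group on C2 and an ethyl group on C5. Two bonds form. N8-C2 joins the methyl-bearing end of the nitrogen chain to the methyl-bearing alkyne carbon, and N4-C5 joins the acylated end of the chain to the ethyl-bearing alkyne carbon. N8-N3 drops to a single bond, and C2-C5 drops to a double bond. The product `CC[C:5]1=[C:2](C)[N:8](C)[N:3](C)[N:4]1C(=O)C(F)(F)F` carries no formal charge on any atom. Its five-membered ring runs through C5, C2, N8, N3 and N4, and it holds three adjacent nitrogen atoms and two carbon atoms.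

Barriers are heights above the separated molecules; nothing was optimised in a solvent model: the gas-phase geometries are kept, and the energy in such a model is computed on them as they are; every barrier here is an electronic energy at B3LYP-D3(BJ)/def2-SVP. From the gas phase to a conductor-like polarizable continuum model of acetonitrile this step's barrier goes from 6.8 kcal/mol to 12.5 kcal/mol: a change of +5.7 kcal/mol. Taking the 406 counted steps of the class together, eight of ten shifts lie from +1.4 kcal/mol to +5.9 kcal/mol, around a median of +3.6 kcal/mol; this step is one of the counted; it lies within that span. Where a further step of this class comes in, add 3.6 kcal/mol to its barrier in the gas phase to estimate the one in the conductor-like model of acetonitrile; that estimate has a margin of 2.3 kcal/mol, the farthest that the span runs from its median; the margin is on the shift alone, not on how true the continuum model is; the margin of this class is larger than half of its median shift (2.3 kcal/mol against 3.6 kcal/mol): in eight of ten counted steps the barrier shifts the same way, by +1.4 kcal/mol at one end and +5.9 kcal/mol at the other. Worked through for this step, 6.8 kcal/mol plus 3.6 kcal/mol equals 10.4 kcal/mol, beside 12.5 kcal/mol computed in the conductor-like model of acetonitrile, so that 2.1 kcal/mol lies between the two, inside the margin; the barrier in the gas phase, left as it is, lies 5.7 kcal/mol from the value computed in the conductor-like model of acetonitrile.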